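I start with the drawing. Here is one reaction: `C=CC[N:9]=[N+:6]=[N-:8].C[C:1]#[C:2]C(F)F>>C=CC[n:9]1[n:6][n:8][c:2](C(F)F)[c:1]1C`. Here is the other: `C=CC[N:9]=[N+:6]=[N-:8].C[C:1]#[C:2]c1ncco1>>C=CC[n:9]1[n:6][n:8][c:2](-c2ncco2)[c:1]1C`. The azide is the same in both, and its N9 carries the allyl group. N9 must form a new bond to C1, and C1 carries a methyl group. N8 must form a new bond to C2. C2 carries the group that varies. In one member that group is difluoromethyl, a single carbon with two fluorines and one hydrogen. In the other it is an oxazol-2-yl ring, attached through the ring carbon between nitrogen and oxygen. Everything else in the drawing stays the same. The change therefore sits directly on an atom that gains a bond.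

The forecaster reasoned that the barrier would depend mainly on how well the group on C2 would pull down the empty orbital of the triple bond. The forecaster expected the difluoromethyl group to withdraw density through the sigma framework alone. It thought that this group could delocalise nothing in the transition state. The forecaster expected the oxazol-2-yl ring to withdraw density by conjugation as well and to spread the negative character building on C2. The forecaster concluded that the oxazol-2-yl member would have the lower barrier, and it guessed a definite size for the gap.

For energies, the level is ωB97M-V/def2-TZVP//B3LYP-D3(BJ)/def2-SVP in the gas phase and the energies are given in electronic energy, unless something else is named; a barrier is counted from the complex of the two partners. The blind forecast that the oxazol-2-yl member would have the lower barrier does not hold: the barrier in electronic energy above the complex of the two partners at ωB97M-V/def2-TZVP//B3LYP-D3(BJ)/def2-SVP in the gas phase for the difluoromethyl member, 22.2 kcal/mol, is lower than that for the oxazol-2-yl member, 23.5 kcal/mol. On the size of the gap, the blind forecast of 2.0 kcal/mol for the gap by which the oxazol-2-yl member would lie below the other, both barriers taken in electronic energy above the complex of the two partners at ωB97M-V/def2-TZVP//B3LYP-D3(BJ)/def2-SVP in the gas phase, came out 3.3 kcal/mol too large. In the calculation, the barrier in electronic energy above the complex of the two partners at ωB97M-V/def2-TZVP//B3LYP-D3(BJ)/def2-SVP in the gas phase of the oxazol-2-yl member lies 1.3 kcal/mol above that of the difluoromethyl member.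

I take one more look at the barriers. The difluoromethyl member has a barrier for the difluoromethyl member of 19.1 kcal/mol in electronic energy above the complex of the two partners at B3LYP-D3(BJ)/def2-SVP in the gas phase. The oxazol-2-yl member has a barrier for the oxazol-2-yl member of 20.2 kcal/mol in electronic energy above the complex of the two partners at B3LYP-D3(BJ)/def2-SVP in the gas phase.

Now I go to the transition states. The group stands on C2. The bond to ask about next is N8-C2. N8-C2 at the transition state of the oxazol-2-yl member, 2.24 Å, is longer than that bond at the transition state of the difluoromethyl member, 2.17 Å.

Then I turn to the other new bond and to progress. For progress, the bond orders are of Wiberg's kind, in the IAO basis, at B3LYP-D3(BJ)/def2-SVP. The two members are about the same in the N9-C1 distance, the share of its change in bond order that N9-C1 has made and the share of its change in bond order that N8-C2 has made, all at the transition state.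

Now I read each member alone. I begin with the difluoromethyl member. There, N8-C2 at the transition state of the difluoromethyl member, 2.17 Å, is shorter than N9-C1, 2.21 Å. N8-C2 and N9-C1 are about equally far along at the transition state of the difluoromethyl member.

I move to the oxazol-2-yl member. There, N9-C1 at the transition state of the oxazol-2-yl member, 2.18 Å, is shorter than N8-C2, 2.24 Å. N9-C1 and N8-C2 are about equally far along at the transition state of the oxazol-2-yl member.

Where on the path do these saddle points sit? The transition state is early in both members.

Where does the step end? The reaction energy in electronic energy between the minima at the two ends of the path at ωB97M-V/def2-TZVP//B3LYP-D3(BJ)/def2-SVP in the gas phase for the difluoromethyl member, -74.5 kcal/mol, and that for the oxazol-2-yl member, -74.1 kcal/mol, are about the same.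

Does the N8-C2 distance at the transition state go along with the barrier here?

In this pair the lower barrier in electronic energy above the complex of the two partners at ωB97M-V/def2-TZVP//B3LYP-D3(BJ)/def2-SVP in the gas phase goes with the shorter N8-C2 distance at the transition state.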